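`CC(C)(Br)[C:6]#[CH:4].C[BH:2]C`

Start with what is drawn. On one side you have an alkyne: C4 carries its hydrogen, and C6 is joined to a carbon that bears a bromine and two methyl groups. On the other side sits the boron atom B2, with two methyl groups and one hydrogen, H2. Written out with labels, the reaction is `CC(C)(Br)[C:6]#[CH:4].C[BH:2]C>>CC(C)(Br)[C:6](=[CH2:4])[B:2](C)C`.

As drawn, from left to right, this step is a hydroboration of an alkyne by a free monomeric borane, boron and hydrogen adding to one side over four centres.

What has to change? C6-B2 forms, C4-H2 forms and B2-H2 breaks, so you can count two new bonds and one lost.

What would you say from these drawings alone? Here is how a forecaster with no numbers would argue. The forecaster reasoned that the electrophilic boron would lead. It reasoned that the empty orbital on boron would engage the triple bond before the hydrogen could move. The forecaster expected C6-B2 to begin forming while B2-H2 stayed essentially intact, and it expected the hydrogen to move later. The forecaster concluded that the whole event would still be one passage through a single saddle point with no intermediate. It reasoned that the strong new bonds should outweigh the weak bond lost and one pi bond. The forecaster inferred that such a strongly exothermic step should have an early transition state. The forecaster expected the methyl groups on boron and the groups on the neighbouring carbon to push the barrier up. It thought the bromine would make C6 a slightly poorer donor to boron, and that this would add to the barrier.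

Now to the calculation, with two conventions to note. For the energies, unless something else is named, an energy here is an electronic energy at B3LYP-D3(BJ)/def2-SVP in the gas phase, and a barrier is counted from the complex of the two partners. Bond orders are Wiberg bond orders in the IAO basis.

Watch the boron atom B2 with its neighbours C6 and H2. At 25% of the stretch of the path in which the bonds change the electronic energy at B3LYP-D3(BJ)/def2-SVP in the gas phase is 6.3 kcal/mol above the complex of the two partners, with C6-B2 at 2.14 Å (bond order 0.28), C4-H2 at 2.13 Å (0.03), B2-H2 at 1.22 Å (0.88).

Where does the transition state lie? The transition state comes at 35% of the stretch of the path in which the bonds change. The blind forecast that the transition state would be early holds: judged by how far the bond changes have come at the transition state, 19% on average (under 40% early, over 60% late), the transition state is early; the per cent of the stretch says where it lies on the way, which is another measure.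

How high is the transition state? The calculation gives a barrier in electronic energy above the complex of the two partners at ωB97M-V/def2-TZVP//B3LYP-D3(BJ)/def2-SVP in the gas phase that comes to 7.1 kcal/mol. Beside it stands a barrier in electronic energy above the complex of the two partners at B3LYP-D3(BJ)/def2-SVP in the gas phase that comes to 7.0 kcal/mol. The blind forecast of 10.0 kcal/mol for the barrier in electronic energy above the complex of the two partners at B3LYP-D3(BJ)/def2-SVP in the gas phase was 3.0 kcal/mol too high.

Which stands further along at the transition state, C6-B2 or B2-H2? C6-B2 is further along than B2-H2 at the transition state. On the sequence: the blind forecast that C6-B2 would change before B2-H2 along the path has the numbers leaning in its favour: they put C6-B2 ahead, though not by enough on every measure for a firm call. For the overall shape of the path, the forecast that the path would run in one stage holds: the path has a single stage.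

Now turn to H2 and its two partners, B2 and C4. At 98% of the stretch of the path in which the bonds change the electronic energy at B3LYP-D3(BJ)/def2-SVP in the gas phase is 32.4 kcal/mol below the complex of the two partners, with C6-B2 at 1.56 Å (bond order 0.92), C4-H2 at 1.11 Å (0.91), B2-H2 at 2.12 Å (0.04).

At 98% of that stretch the path is not yet at its end: the energy there lies 13.6 kcal/mol above the minimum at the product end of the path. The path as a whole carries a reaction energy of -46.0 kcal/mol in electronic energy between the minima at the two ends of the path at B3LYP-D3(BJ)/def2-SVP in the gas phase.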